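`C=[C:1](/[C:3](O)=[CH:7]\N)[CH2:9][NH2:8]`

One open chain carries every reacting atom, with a hydroxyl group on C3, an amino group on C7 and an aminomethyl arm on C1: `C=[C:1](/[C:3](O)=[CH:7]\N)[CH2:9][NH2:8]>>[NH:8]=[CH2:9].C=[C:1]=[C:3](O)[CH2:7]N`.

This step is classed by the bonds that change in it: a carbon-hydrogen bond forms, a carbon-carbon bond breaks, a hydrogen-nitrogen bond breaks, a carbon-carbon single bond becomes a double bond, a carbon-nitrogen single bond becomes a double bond and a carbon-carbon double bond becomes a single bond; the other members are steps that start from one molecule, taken from two public data sets and computed anew, that share this pattern. In the steps of one class the same bonds change and the same ones share an atom; the members have at most 10 non-hydrogen atoms.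

In the reactant, C1 is double-bonded to a terminal methylene carbon and joined by single bonds to C3 and C9. C9 is a methylene carbon bonded to N8, and N8 is the nitrogen of an amino group, with H8 as one of its two hydrogens. C3 bears the hydroxyl group and is double-bonded to C7, while C7 bears one hydrogen and the second amino group, whose nitrogen has no label.

Across the step, the N8-H8 bond breaks and C7-H8 forms. The C9-C1 bond breaks as well, and this parts the chain into two molecules. C9-N8 rises to a double bond, C3-C1 rises to a double bond, and C3-C7 drops to a single bond. At the saddle point, H8, N8, C9, C1, C3 and C7 form a ring of six atoms. One product, `C=N`, is methanimine. The other, `C=[C:1]=[C:3](O)[CH2:7]N`, is an allene, with C1 doubly bonded on both sides and C7 now a saturated carbon bearing the amino group and two hydrogens.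

The two barriers are taken from the minimum at the reactant end of the path; one level serves throughout, B3LYP-D3(BJ)/def2-SVP, for geometries and harmonic frequencies too; free energies are for an ideal gas at 1 atm, 298.15 K; in this class one molecule passes through the saddle point. A Gibbs free energy of activation adds to the electronic barrier the changes in zero-point energy, thermal enthalpy and, times minus the temperature, entropy. The electronic barrier of this step, 61.1 kcal/mol, becomes 56.4 kcal/mol in free energy: the correction amounts to -4.7 kcal/mol. Taken alone the entropy term amounts to -0.1 kcal/mol; with one molecule, translation is kept and rotation nearly so, and what changes is vibration. 44 of this class's steps give a median correction of -4.2 kcal/mol; their middle four fifths span -5.0 kcal/mol to -2.7 kcal/mol; the step told here lies inside that range. With 4.2 kcal/mol taken off, the electronic barrier met the barrier in free energy within 1.5 kcal/mol in at least four of five counted steps; the same serves for a further step of the class. Checked on this step itself: 56.9 kcal/mol from the rule, 56.4 kcal/mol from the calculation, a distance of 0.5 kcal/mol, inside the margin.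

How often such an estimate holds was counted on some computed cases of the class; for further cases it may hold less often.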